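Which bonds change in this step, you ask? Start from the drawing: `[RhH:1]<-1(<-[P](C2CCCCC2)(C2CCCCC2)C2CCCCC2)(<-[CH:4](C[C@@]2(C=C3OCOC3=CC2=O)C[C@H](O)C(O)(C)C)=[CH2:2]1)(<-[C-]#[O+])<-[C-]#[O+]>>[Rh:1](<-[P](C1CCCCC1)(C1CCCCC1)C1CCCCC1)(<-[C-]#[O+])([C@@H:4]([CH3:2])C[C@@]1(C=C2OCOC2=CC1=O)C[C@H](O)C(C)(C)O)<-[C-]#[O+]` By the drawing, C2-H1 forms, and Rh1-H1 and Rh1-C2 break. Read that list with the side-on hold in mind: Rh1-C2 is one half of the way the alkene holds the metal, and the other half, Rh1-C4, survives as the metal-carbon bond of the product. What happens here is an insertion of an alkene into a rhodium-hydrogen bond that gives the branched alkyl. C2 is the terminal carbon of the alkene and ends up as a methyl group, while C4 is the inner carbon and stays on the metal. What else sits on the metal? At the start Rh1 bears tricyclohexylphosphine and two carbon monoxide ligands. The neural network potential OrbMol v2 gave both geometries and energies. The alkene belongs to a long tail: C4 carries a methylene that leads to a quaternary carbon of a cyclic ketone fused to a dioxole ring, and that same carbon bears a chain with a secondary and a tertiary alcohol.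

The drawing leaves two things open. How does the alkene lie against the metal-hydrogen bond at the start? The alkene starts turned across the bond from Rh1 to H1 and must line up on the way. How many ligand arrangements entered the calculation? One arrangement of the ligands was computed.

Now follow the hydrogen as it travels from the metal to the terminal carbon. Rh1-H1 is 1.56 Å before the step and 1.62 Å at the transition state. At the saddle point C2-H1 is 1.58 Å, after the step 1.09 Å. Rh1-C2 reads 2.26 Å at the saddle, and at the saddle point Rh1-C4 is 2.19 Å. The alkene carbons answer as well: C4-C2 runs from 1.39 Å through 1.42 Å in the transition structure to 1.53 Å. The ring of Rh1, C4, C2 and H1 has this shape at its peak: the angle C4-Rh1-H1 is 78° at the saddle point, and at the saddle point the angle Rh1-H1-C2 comes to 90°.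

Then come the energies. OrbMol v2 was fitted to ωB97M-V/def2-TZVPD; a small network taught at that level on like steps corrected the electronic energies. Keep one point in view when you read them: zero-point energy is missing from the electronic energies, while a hydrogen moves in this step. Numbers mean gas-phase electronic energy, counted from the starting form. On that scale the step has to cross a 15.8 kcal/mol barrier. The path began from a single initial conformer. The step ends 3.4 kcal/mol below its start.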